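`CC(C)[C:7]#[N+:2][O-:9].C/[CH:6]=[CH:8]/C>>CC(C)[C:7]1=[N:2][O:9][C@H:8](C)[C@H:6]1C`

`CC(C)[C:7]#[N+:2][O-:9].C/[CH:8]=[CH:6]/C(F)(F)F>>CC(C)[C:7]1=[N:2][O:9][C@H:8](C)[C@H:6]1C(F)(F)F`

Taken from left to right as drawn, the one reaction is a 1,3-dipolar cycloaddition of a nitrile oxide to an alkene and so is the other.

The single change between the two structures is the group on C6: a methyl group in the methyl member, a trifluoromethyl group in the trifluoromethyl member. On the left-hand side of each member stand two separate molecules. One is the nitrile oxide, with its isopropyl group on C7 and the atoms C7, N2 and O9 in a row. The other is an alkene whose double bond joins C6 and C8, with a methyl group on C8. On the right-hand side stands one molecule with a ring of five atoms, which runs C7, N2, O9, C8, C6 and closes back to C7. In both members the right-hand side has two bonds that the left-hand side lacks: C7-C6 forms, and O9-C8 forms. No pair of atoms loses its link entirely. The double bond C6-C8 drops to a single bond, and the triple bond C7-N2 is a double bond in the ring. The charges drawn on N2 and O9 are gone. The changed group stands directly on C6, an atom whose bonds change, on both sides of the reaction; in the ring, C6 carries it between C7 and C8.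

The four reaction energies are electronic energies, computed for the gas phase; which member has the lower, that is the more negative, reaction energy is said only for differences above 1.0 kcal/mol; either member's reaction energy is a difference between the separate, relaxed molecules of the two sides: right-hand side less left-hand side; reactants and products keep the structures optimised at B3LYP-D3(BJ)/def2-SVP, at whichever level their energy is computed.

The reaction energies at B3LYP/def2-SVP are -35.5 kcal/mol (the methyl member) and -37.3 kcal/mol (the trifluoromethyl member): the trifluoromethyl member is lower in reaction energy by 1.8 kcal/mol.

The methyl member's reaction energy at B3LYP-D3(BJ)/def2-SVP amounts to -43.2 kcal/mol, the trifluoromethyl member's to -45.4 kcal/mol; the two differ by 2.2 kcal/mol, with the trifluoromethyl member the lower.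

The difference, the trifluoromethyl member's reaction energy less the methyl member's, is what a formal exchange would cost or give: the trifluoromethyl member's reaction forwards together with the methyl member's backwards.

As the level changes, the methyl member's reaction energy shifts by -7.7 kcal/mol, the trifluoromethyl member's by -8.1 kcal/mol; that takes the difference from -1.8 kcal/mol to -2.2 kcal/mol: a change of 0.4 kcal/mol.

For this class the count runs over 865 pairs, which draw on 961 reactions: 0.6 kcal/mol is the median size of a difference's change, 7.4 kcal/mol that of a reaction energy's shift; in eight pairs out of ten the change is 1.3 kcal/mol or less; 597 pairs can be ranked at B3LYP/def2-SVP, and at B3LYP-D3(BJ)/def2-SVP the ranking is unchanged in 528, reversed in 8 and lost, as too close, in 61; that count includes this pair.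

On a further pair from this class, carry the difference at B3LYP/def2-SVP over unchanged; eight times out of ten the difference at B3LYP-D3(BJ)/def2-SVP lies within 1.3 kcal/mol of that; of the 597 ranked pairs the ranking survives in 528; the 0.6 kcal/mol of a difference compares with 7.4 kcal/mol for a reaction energy on its own: at least double; the accuracy of either level is not what these counts test.

Held against that rule, this pair's difference changes by 0.4 kcal/mol, within the rule's 1.3 kcal/mol; at B3LYP/def2-SVP as at B3LYP-D3(BJ)/def2-SVP, the lower reaction energy belongs to the trifluoromethyl member.

How often such an estimate holds was counted on some computed cases of the class; for further cases it may hold less often.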